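The forecaster saw the two drawn reactants, the drawn product, the list of bonds that change and the endo arrangement of a ring of five reacting atoms. It saw no energy, no length and no bond order. The reaction is `C=CC[N+:8](=[CH2:2])[O-:5].C1[CH:7]=[CH:6]1>>C=CC[N:8]1[CH2:2][C@@H:7]2C[C@@H:6]2[O:5]1`, and partner A is `C=CC[N+:8](=[CH2:2])[O-:5]`, which bears C2, O5 and N8, and partner B is `[CH:6]1=[CH:7]C1`, which bears C6 and C7. As drawn, C2-C7 forms and O5-C6 forms, so a five-membered ring closes onto the three-membered ring. C2-N8 drops to a single bond, C7-C6 drops to a single bond, and the formal charges on N8 and O5 are gone in the product.

The forecaster reasoned that C2 bears only hydrogen atoms and would therefore be open to approach. It thought that the oxygen end would make the weaker of the two new bonds, so the carbon-carbon contact was expected to be the shorter one at the saddle point. The allyl group on nitrogen was thought to be a spectator that should change the barrier very little. The forecaster judged the three-membered ring to be the decisive feature. It reasoned that the two ring carbons would relax as they turn tetrahedral, so the reaction should release a great deal of energy. The forecaster inferred that the transition state would be reached early, with both new bonds still long. For the same reason the barrier was expected to be low.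

Geometry comes before energy in the calculation. The optimised saddle point has C2-C7 measuring 2.26 Å at the transition state, and here the forecast of 2.25 Å for C2-C7 came out 0.01 Å too short, which counts as a hit. The second contact of the same structure is O5-C6 measuring 2.22 Å. On this oxygen-carbon distance, the forecast of 2.38 Å for O5-C6 came out 0.16 Å too long. The computed path ends with C2-C7 measuring 1.52 Å at the product end of the path and O5-C6 measuring 1.40 Å.

How far the bonding has changed needs a definition: by bond order is meant the Wiberg bond order in the IAO basis, by charge the IAO charge, at B3LYP-D3(BJ)/def2-SVP. By that count, C2-C7 has made 30% of its change in bond order at the transition state, and O5-C6 has made 26% of its change in bond order. The two partners exchange charge as well: partner A has given up 0.03 e of charge at the transition state. As to the position of the saddle point along the path, the blind forecast that the transition state would be early holds: this is an early transition state.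

The energies need a convention: unless something else is named, an energy here is an enthalpy at ωB97M-V/def2-TZVP on geometries from B3LYP-D3(BJ)/def2-SVP in the gas phase, and a barrier is counted from the separated molecules. The path computed for this step runs through the endo saddle point, though the exo one is lower in energy. Forming the bicyclic product corresponds to a -56.3 kcal/mol reaction energy in enthalpy between the separate, relaxed molecules of the two sides at ωB97M-V/def2-TZVP//B3LYP-D3(BJ)/def2-SVP in the gas phase. At the geometry level, bending the two molecules into their saddle-point shapes has a price, and the electronic distortion energy of partner B at B3LYP-D3(BJ)/def2-SVP in the gas phase, 6.0 kcal/mol, is smaller than that of partner A, 7.3 kcal/mol. Against this stands an electronic interaction energy of -11.6 kcal/mol between the two distorted partners at the transition state at B3LYP-D3(BJ)/def2-SVP in the gas phase. The resulting climb at that level is a barrier of 1.8 kcal/mol in electronic energy above the separated molecules at B3LYP-D3(BJ)/def2-SVP in the gas phase. The enthalpy calculation yields a barrier of 7.0 kcal/mol in enthalpy above the separated molecules at ωB97M-V/def2-TZVP//B3LYP-D3(BJ)/def2-SVP in the gas phase. The blind forecast of 9.0 kcal/mol for the barrier in enthalpy above the separated molecules at ωB97M-V/def2-TZVP//B3LYP-D3(BJ)/def2-SVP in the gas phase came out 2.0 kcal/mol too high, which counts as a hit.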